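Look first at what is drawn in `CCC[C:1]1=[CH:5][CH2:3][O:6][S@@:7](=O)[CH2:9]1`. It is a ring of six atoms. A propyl chain stands on C1, and C1 also carries the ring double bond to C5. C5 bears one hydrogen and is joined to the methylene carbon C3. C3 is bonded to the ring oxygen O6, and O6 is bonded to the sulfur S7. S7 carries a second oxygen outside the ring and is joined to a second methylene carbon, C9, which closes the ring back onto C1. Each methylene carbon is therefore one atom away from the double bond, C3 beside C5 and C9 beside C1, and each is tied to one of the two neighbours O6 and S7.

The reaction as drawn is `CCC[C:1]1=[CH:5][CH2:3][O:6][S@@:7](=O)[CH2:9]1>>CCC[C:1]([CH:5]=[CH2:3])=[CH2:9].O=[S:7]=[O:6]`. Two bonds break, C9-S7 and C3-O6, and the ring comes apart into the diene `[CH2:3]=[CH:5][C:1](=[CH2:9])CCC` and sulfur dioxide, `O=[S:7]=[O:6]`. In the drawing C1-C5 drops to a single bond, while C9-C1 and C5-C3 rise to a double bond each, and O6-S7 rises to a double bond as well.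

Both paths start from this ring, break these bonds and end in these two molecules. What separates them is the name of the transition state: in each the reacting atoms form a ring of six atoms, exo on one path and endo on the other.

From the structures alone one would ask which shape should give the lower barrier. The forecaster pictured the two shapes as differing in where the outer oxygen on S7 would lie. The forecaster reasoned that the polarized sulfur-oxygen bond could make contact with the developing diene in the endo shape. The forecaster thought that a sulfur lone pair held over the diene in the exo shape would repel it. The forecaster judged that the propyl chain would do little to tell the two shapes apart. The forecaster expected that the endo path would have the lower barrier, and it guessed a figure for the gap.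

The level is ωB97M-V/def2-TZVP//B3LYP-D3(BJ)/def2-SVP in the gas phase and the energies are given in electronic energy, unless something else is named; a barrier is counted from the reactant at its lowest located minimum. On the two barriers, the blind forecast that the endo path would have the lower barrier holds: the barrier in electronic energy above the reactant at its lowest located minimum at ωB97M-V/def2-TZVP//B3LYP-D3(BJ)/def2-SVP in the gas phase on the exo path, 24.8 kcal/mol, is higher than that on the endo path, 23.6 kcal/mol. The blind forecast of 2.0 kcal/mol for the gap by which the endo path would lie below the other, both barriers taken in electronic energy above the reactant at its lowest located minimum at ωB97M-V/def2-TZVP//B3LYP-D3(BJ)/def2-SVP in the gas phase, came out 0.8 kcal/mol too large, which counts as a hit.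

Put as one figure, the barrier in electronic energy above the reactant at its lowest located minimum at ωB97M-V/def2-TZVP//B3LYP-D3(BJ)/def2-SVP in the gas phase of the endo path lies 1.2 kcal/mol below that of the exo path. The endo path is favoured over the exo path, of the paths computed. That verdict belongs to ωB97M-V/def2-TZVP, and the levels tried split on which path it names.

What of the transition states themselves? Bond orders are Wiberg bond orders in the IAO basis, at B3LYP-D3(BJ)/def2-SVP. Along the reaction path, the transition state is central in both paths. Turning to C9-S7 and C3-O6, the two paths are about the same in the mean share of their change in bond order that the two breaking bonds have made, the share of its change in bond order that C9-S7 has made, the share of its change in bond order that C3-O6 has made and the synchronicity, all at the transition state.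

The two molecules at the end are shared by both paths, and the reaction energy in electronic energy between the separate, relaxed molecules of the two sides at ωB97M-V/def2-TZVP//B3LYP-D3(BJ)/def2-SVP in the gas phase on the exo path, 10.0 kcal/mol, and that on the endo path, 10.0 kcal/mol, are about the same. The geometries came from a second method, and there the barrier in electronic energy above the reactant at its lowest located minimum at B3LYP-D3(BJ)/def2-SVP in the gas phase on the exo path, 19.1 kcal/mol, and that on the endo path, 19.9 kcal/mol, are about the same.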